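`COC[Se:1]C.Clc1ccc([C:6](=[O:2])[O:5][OH:8])cc1`

The first partner has a selenium atom, Se1, that carries a methyl group and a methoxymethyl group. The second partner is a peracid on a para-chlorophenyl ring: C6 bears the doubly bonded O2 and the singly bonded O5, O5 is joined to O8, and O8 carries H8. The reaction as drawn is `COC[Se:1]C.Clc1ccc([C:6](=[O:2])[O:5][OH:8])cc1>>COC[Se@@:1](C)=[O:8].Clc1ccc([C:6]([OH:2])=[O:5])cc1`. The step drawn here, read from left to right, is an oxidation of a selenide to the selenoxide by a peracid. Comparing the two sides shows which bonds must change. Se1-O8 forms and H8-O2 forms, while O8-H8 breaks and O8-O5 breaks, so two bonds form and two break. In the same step, O5-C6 rises to a double bond and C6-O2 drops to a single bond.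

How high is the saddle point between these two sides? One saddle point carries several correct barriers, so two further questions arise: which kind of energy is quoted, and from which zero is it counted? Read every energy as electronic energy at ωB97M-V/def2-TZVP on geometries from B3LYP-D3(BJ)/def2-SVP in the gas phase unless the sentence names something else, and every barrier as measured from the separated molecules. On this convention the step has a barrier of 13.8 kcal/mol in electronic energy above the separated molecules at ωB97M-V/def2-TZVP//B3LYP-D3(BJ)/def2-SVP in the gas phase. Zero-point energy is the next term to bring in. The step then has a barrier of 13.4 kcal/mol in electronic energy with zero-point energy above the separated molecules at ωB97M-V/def2-TZVP//B3LYP-D3(BJ)/def2-SVP in the gas phase. Thermal terms come next. The enthalpy of activation is the difference in enthalpy between the transition state and the starting molecules, which joins the electronic energy to the zero-point, thermal and pressure-volume terms. The calculation places the saddle point at a barrier of 13.8 kcal/mol in enthalpy above the separated molecules at ωB97M-V/def2-TZVP//B3LYP-D3(BJ)/def2-SVP in the gas phase. Free energy is the next kind, and the harmonic treatment of the vibrations gives a barrier of 23.8 kcal/mol in free energy (harmonic, 1 atm) above the separated molecules at ωB97M-V/def2-TZVP//B3LYP-D3(BJ)/def2-SVP in the gas phase. The low modes can also be handled apart. That treatment gives a barrier of 26.3 kcal/mol in free energy (low modes after Grimme, 1 atm) above the separated molecules at ωB97M-V/def2-TZVP//B3LYP-D3(BJ)/def2-SVP in the gas phase. The standard state is the last setting on this line. The harmonic treatment now comes to a barrier of 21.9 kcal/mol in free energy (harmonic, 1 M) above the separated molecules at ωB97M-V/def2-TZVP//B3LYP-D3(BJ)/def2-SVP in the gas phase. The treatment of the low modes comes to a barrier of 24.4 kcal/mol in free energy (low modes after Grimme, 1 M) above the separated molecules at ωB97M-V/def2-TZVP//B3LYP-D3(BJ)/def2-SVP in the gas phase.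

Every figure so far counts from the separated molecules. The two partners also form a complex at the reactant end of the path, and that minimum is a starting point of its own. This second zero gives a barrier of 18.7 kcal/mol in electronic energy above the complex of the two partners at ωB97M-V/def2-TZVP//B3LYP-D3(BJ)/def2-SVP in the gas phase. How far apart do the two zeros lie at the level of the geometries? Counted from the complex of the two partners the barrier in electronic energy at B3LYP-D3(BJ)/def2-SVP in the gas phase is 10.0 kcal/mol higher than counted from the separated molecules. One caution: in a basis of this size each partner borrows the other's basis functions once the two are close, which lowers the complex and the transition state by a few kcal/mol against the separated molecules (basis-set superposition).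

Where does the step lead? The path ends at a reaction energy of -43.7 kcal/mol in electronic energy between the minima at the two ends of the path at ωB97M-V/def2-TZVP//B3LYP-D3(BJ)/def2-SVP in the gas phase. A second calculation finds a reaction energy of -40.1 kcal/mol in electronic energy between the minima at the two ends of the path at B3LYP-D3(BJ)/def2-SVP in the gas phase.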